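Which bonds have to be made and broken in `OC[C:4](/[CH:6]=[CH:7]\[CH:3]=[CH2:1])=[O:5]>>OC[C:4]1=[CH:6][CH:7]=[CH:3][CH2:1][O:5]1`? The step drawn here, read from left to right, is a 6 pi electrocyclic ring closure. Take the reactant, an open-chain dienone. O5 is the carbonyl oxygen on C4, and C4 also carries a hydroxymethyl group and C6. The chain runs on through C7 and C3 to C1, a methylene end, and the double bond between C6 and C7 is drawn with C4 and C3 on the same side. What has to be made? C1-O5 forms, the one new bond, and no bond breaks outright. Which drawn orders change? C4-O5 drops to a single bond, C6-C4 rises to a double bond, C7-C6 drops to a single bond, C3-C7 rises to a double bond, and C1-C3 drops to a single bond. What do you get? A pyran, a six-membered ring of five carbons and one oxygen. The geometries are those optimised in the gas phase, and a solvent model enters by single-point energies on them; barriers are told in electronic energy, at B3LYP-D3(BJ)/def2-SVP; every barrier is taken from the reactant at its lowest located minimum. This step's barrier stands at 24.1 kcal/mol in a conductor-like polarizable continuum model of acetonitrile and at 23.5 kcal/mol in the SMD (solvation model based on density) continuum model of acetonitrile: a change of -0.6 kcal/mol. Looking at all 134 counted steps of this class, eight of ten shifts lie from -0.9 kcal/mol to -0.5 kcal/mol, around a median of -0.7 kcal/mol; this step, itself counted, lies within that span. Should a further step of the class come up, take 0.7 kcal/mol off the value in the conductor-like model of acetonitrile, and the result estimates that step's barrier in the SMD model of acetonitrile, plus or minus 0.2 kcal/mol, the span's greatest distance from the median; the margin speaks of the shift alone and leaves open whether either model is right. For the step at hand, 24.1 kcal/mol less 0.7 kcal/mol gives 23.4 kcal/mol; the calculation in the SMD model of acetonitrile gives 23.5 kcal/mol, so that 0.1 kcal/mol lies between the two, inside the margin; without the 0.7 kcal/mol of the rule the gap is 0.6 kcal/mol.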